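`C/[CH:4]=[N:3]\[NH:5]/[C:9](C)=[CH:6]/O`

Let us take a ring closure today, and let us start with the ring itself. The reacting atoms form a ring of five at the transition state: C4, N3, N5, C9 and C6. Trace them in the reactant, `C/[CH:4]=[N:3]\[NH:5]/[C:9](C)=[CH:6]/O`. C4 is a carbon with one hydrogen and a methyl group, drawn with a double bond to N3. N3 is joined to N5, which bears a hydrogen. N5 is joined to C9, which bears a methyl group, and C9 is drawn with a double bond to C6, the carbon that holds the hydroxyl group. So you have an open chain of five atoms, with C4 at one end and C6 at the other.

Now look at the product, `C[C@@H:4]1[N:3]=[NH+:5][C-:9](C)[C@@H:6]1O`. What is new? The chain ends are joined: C6-C4 forms, and that is the only new bond in this step. No bond breaks. Inside the chain, C9-C6 drops to a single bond, and C4-N3 drops to a single bond as well, while N3-N5 rises to a double bond. The drawing places a positive formal charge on N5 and a negative one on C9, and both C4 and C6 have become stereocentres in a five-membered ring.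

That leaves you with questions the drawings cannot answer. How high is the barrier? Where on the path does the transition state lie? How long is C6-C4 at each end of the stretch in which the bonds change, and what does the energy do there?

Two conventions before any number. On the bonding side, by bond order is meant the Wiberg bond order in the IAO basis, by charge the IAO charge. On the energy side, unless something else is named, an energy here is an electronic energy at B3LYP-D3(BJ)/def2-SVP in the gas phase, and a barrier is counted from the minimum at the reactant end of the path.

Start near the reactant end and keep your eye on the two chain ends, C4 and C6. How close are they, and is there any bond order between them? In the calculation, at 5% of the stretch of the path in which the bonds change the electronic energy at B3LYP-D3(BJ)/def2-SVP in the gas phase is 38.1 kcal/mol above the minimum at the reactant end of the path, with C6-C4 at 2.38 Å (bond order 0.08).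

Next, the top of the path. How high is it? The optimised saddle point stands at a barrier in electronic energy above the minimum at the reactant end of the path at B3LYP-D3(BJ)/def2-SVP in the gas phase that comes to 50.1 kcal/mol. Single-point energies on the same geometries yield a barrier in electronic energy above the minimum at the reactant end of the path at ωB97M-V/def2-TZVP//B3LYP-D3(BJ)/def2-SVP in the gas phase that comes to 49.5 kcal/mol.

And where does that saddle point sit? Along the computed path, the transition state lies at 45% of the stretch of the path in which the bonds change. Put in a word, judged by how far the bond changes have come, the transition state is central. How does the new bond stand in relation to that? For the closing bond, C6-C4 reaches half of its change at 48% of the stretch of the path in which the bonds change. Is there a pause or an intermediate anywhere along the way? As for the profile, the path runs in one stage.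

Finally, move on to the product end and look at the same pair of atoms once again, now as neighbours in a ring. What is the distance between them, what is the bond order, and where is the energy? There, at 97% of the stretch of the path in which the bonds change the electronic energy at B3LYP-D3(BJ)/def2-SVP in the gas phase is 26.8 kcal/mol above the minimum at the reactant end of the path, with C6-C4 at 1.73 Å (bond order 0.89).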